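Start with what you can read off the drawing: `CC(C)(C)OC(=O)[CH:8]=[N+:3]=[N-:5].FC(F)(F)C[C:6]#[CH:9]>>CC(C)(C)OC(=O)[C@H:8]1[N:3]=[N:5][C:6](CC(F)(F)F)=[CH:9]1`. What sits on the reacting atoms? C8 carries a hydrogen and the tert-butyl ester group, and it is bonded to N3, which is bonded to N5. On the other molecule, C9 is the end of the triple bond and carries a hydrogen, while C6 carries a methylene group, and that methylene group bears the trifluoromethyl group.

The step drawn here, read from left to right, is a 1,3-dipolar cycloaddition of a diazo compound to an alkyne.

Which bonds have to change? Two bonds form, C8-C9 and N5-C6, so a ring closes, and in the product as drawn it has five atoms: C8, N3, N5, C6 and C9. C8-N3 drops to a single bond. C9-C6, drawn triple in the reactant, is drawn double in the product. At the saddle point, the reacting atoms form a ring of five atoms.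

The saddle point and the minima on both sides were optimised at B3LYP-D3(BJ)/def2-SVP, and every other level you meet today is a single point on those geometries. So two questions lie open. How high is the barrier, and how far does that number differ from level to level?

Begin at home. Unless something else is named, an energy here is an electronic energy at B3LYP-D3(BJ)/def2-SVP in the gas phase and a barrier is counted from the separated molecules. The calculation gives a 13.1 kcal/mol barrier in electronic energy above the separated molecules at B3LYP-D3(BJ)/def2-SVP in the gas phase. For the whole step you then have a -48.6 kcal/mol reaction energy in electronic energy between the separate, relaxed molecules of the two sides at B3LYP-D3(BJ)/def2-SVP in the gas phase.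

Now exchange the basis set, and take B3LYP-D3(BJ)/6-31G(d). What do you get? The saddle point stands at an 11.6 kcal/mol barrier in electronic energy above the separated molecules at B3LYP-D3(BJ)/6-31G(d)//B3LYP-D3(BJ)/def2-SVP in the gas phase. The full step comes to a -52.4 kcal/mol reaction energy in electronic energy between the separate, relaxed molecules of the two sides at B3LYP-D3(BJ)/6-31G(d)//B3LYP-D3(BJ)/def2-SVP in the gas phase. In direct terms, set against B3LYP-D3(BJ)/def2-SVP, B3LYP-D3(BJ)/6-31G(d)//B3LYP-D3(BJ)/def2-SVP lowers the barrier, counted from the separated molecules, by 1.5 kcal/mol; both barriers are in electronic energy in the gas phase.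

Stay with that basis set and go to B3LYP/6-31G(d). Here you find a 19.7 kcal/mol barrier in electronic energy above the separated molecules at B3LYP/6-31G(d)//B3LYP-D3(BJ)/def2-SVP in the gas phase. The step as a whole carries a -44.6 kcal/mol reaction energy in electronic energy between the separate, relaxed molecules of the two sides at B3LYP/6-31G(d)//B3LYP-D3(BJ)/def2-SVP in the gas phase. Again the direct contrast: set against B3LYP-D3(BJ)/def2-SVP, B3LYP/6-31G(d)//B3LYP-D3(BJ)/def2-SVP raises the barrier, counted from the separated molecules, by 6.6 kcal/mol; both barriers are in electronic energy in the gas phase.

What about another functional on the home basis set, PBE0-D3(BJ)/def2-SVP? You get a 12.6 kcal/mol barrier in electronic energy above the separated molecules at PBE0-D3(BJ)/def2-SVP//B3LYP-D3(BJ)/def2-SVP in the gas phase, and for the full step you get a -56.7 kcal/mol reaction energy in electronic energy between the separate, relaxed molecules of the two sides at PBE0-D3(BJ)/def2-SVP//B3LYP-D3(BJ)/def2-SVP in the gas phase. Put side by side, set against B3LYP-D3(BJ)/def2-SVP, PBE0-D3(BJ)/def2-SVP//B3LYP-D3(BJ)/def2-SVP moves the barrier, counted from the separated molecules, by 0.5 kcal/mol: the two values count as about the same; both barriers are in electronic energy in the gas phase.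

One level remains, ωB97M-V/def2-TZVP, with a new functional and a new basis set at once. The calculation has a 17.7 kcal/mol barrier in electronic energy above the separated molecules at ωB97M-V/def2-TZVP//B3LYP-D3(BJ)/def2-SVP in the gas phase. The step overall stands at a -49.7 kcal/mol reaction energy in electronic energy between the separate, relaxed molecules of the two sides at ωB97M-V/def2-TZVP//B3LYP-D3(BJ)/def2-SVP in the gas phase. And the contrast with home: set against B3LYP-D3(BJ)/def2-SVP, ωB97M-V/def2-TZVP//B3LYP-D3(BJ)/def2-SVP raises the barrier, counted from the separated molecules, by 4.6 kcal/mol; both barriers are in electronic energy in the gas phase.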